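`CCO[C:9](=O)[O:3]/[C:6](C)=[CH:1]\[C:8](CC)=[O:4]`

For the bonds to be made and broken, O4-C9 and O3-C9, take the reaction as drawn: `CCO[C:9](=O)[O:3]/[C:6](C)=[CH:1]\[C:8](CC)=[O:4]>>CCO[C:9](=O)[O:4]/[C:8](CC)=[CH:1]\[C:6](C)=[O:3]`.

The step drawn here, read from left to right, is a 1,5-shift of an acyl group between the two oxygens of an enol ester of a 1,3-dicarbonyl compound.

O4-C9 forms and O3-C9 breaks, and C9 is the carbon that changes partners. In the reactant C9 is the carbonyl carbon of an ethyl carbonate: it carries an ethoxy group, a doubly bonded oxygen and O3. O3 links C9 to C6, and this oxygen stands between the carbonate carbon and the enol part of the molecule. C6 bears a methyl group and is doubly bonded to C1. C1 bears one hydrogen and joins C6 to C8. C8 is a ketone carbon: it bears an ethyl group and is doubly bonded to O4. The double bond between C6 and C1 is drawn with O3 and C8 on the same side. The five atoms O3, C6, C1, C8 and O4 make up an open chain with an oxygen at each end, and neither molecule holds a ring.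

Beside the two bonds at C9, four others change. C8-C1 rises to a double bond, C6-O3 rises to a double bond, O4-C8 drops to a single bond and C1-C6 drops to a single bond. The ethoxy group and the doubly bonded oxygen on C9, the methyl group on C6, the ethyl group on C8 and the hydrogen on C1 stay where they are.

In the product C9 carries O4 in place of O3. C8 now bears the ethyl group and O4 and is doubly bonded to C1, with O4 and C6 drawn on the same side of that double bond. C6 now bears the methyl group and is a ketone carbon, doubly bonded to O3.

Both barriers count from the reactant at its lowest located minimum, at B3LYP-D3(BJ)/def2-SVP, with geometries and harmonic frequencies of that level, as an ideal gas at 298.15 K and 1 atm; in this class one molecule passes through the saddle point. Added here are the changes in zero-point energy and thermal enthalpy and the entropy term, which is minus the temperature times the change in entropy. The barrier goes from 18.6 kcal/mol in electronic energy to 18.3 kcal/mol in free energy: by -0.3 kcal/mol. Over 213 counted reactions of the class: a median of +0.7 kcal/mol, -0.2 kcal/mol to +1.6 kcal/mol for four in five; here it lies under that range. What to try on a further reaction of the class: add 0.7 kcal/mol, allow a margin of 0.9 kcal/mol; at least four cases in five stayed inside that. Here: 19.3 kcal/mol by the sum, 18.3 kcal/mol by the calculation: 1.0 kcal/mol apart, outside the margin.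

How often such an estimate holds was counted on some computed cases of the class; for further cases it may hold less often.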